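`Cl/[CH:8]=[CH:7]/[CH:2]=[CH2:5].O=C/[CH:1]=[CH:9]/C(F)(F)F`

Six carbon atoms make up the ring in which the bonds change: C5, C2, C7 and C8 of the diene `Cl/[CH:8]=[CH:7]/[CH:2]=[CH2:5]`, and C1 and C9 of its partner `O=C/[CH:1]=[CH:9]/C(F)(F)F`. Two new bonds form, C5-C9 and C8-C1. C5-C2, C7-C8 and C9-C1 each drop to a single bond, and C2-C7 rises to a double bond. The product `O=C[C@H:1]1[C@H:8](Cl)[CH:7]=[CH:2][CH2:5][C@@H:9]1C(F)(F)F` carries the chlorine on C8, the aldehyde group on C1 and the trifluoromethyl group on C9. The saddle point is the exo one, with the diene s-cis.

How high does this saddle point lie? The question needs a convention: energies are given in electronic energy at ωB97M-V/def2-TZVP//B3LYP-D3(BJ)/def2-SVP in the gas phase, unless something else is named, and a barrier is counted from the separated molecules. On these terms the calculation gives a 14.0 kcal/mol barrier in electronic energy above the separated molecules at ωB97M-V/def2-TZVP//B3LYP-D3(BJ)/def2-SVP in the gas phase.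

What does the motion of the nuclei add? Zero-point energy is the vibrational energy that a molecule keeps even in its lowest state. With it included, the same saddle point has a 15.9 kcal/mol barrier in electronic energy with zero-point energy above the separated molecules at ωB97M-V/def2-TZVP//B3LYP-D3(BJ)/def2-SVP in the gas phase. For the size of the step, going from electronic energy to electronic energy with zero-point energy at B3LYP-D3(BJ)/def2-SVP in the gas phase raises the barrier, counted from the separated molecules, by 1.9 kcal/mol.

What comes with thermal terms? The computed enthalpies yield a 15.0 kcal/mol barrier in enthalpy above the separated molecules at ωB97M-V/def2-TZVP//B3LYP-D3(BJ)/def2-SVP in the gas phase.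

And in free energy? Here the result is a 29.8 kcal/mol barrier in free energy (harmonic, 1 atm) above the separated molecules at ωB97M-V/def2-TZVP//B3LYP-D3(BJ)/def2-SVP in the gas phase. As a shift, going from electronic energy to free energy (harmonic, 1 atm) at B3LYP-D3(BJ)/def2-SVP in the gas phase raises the barrier, counted from the separated molecules, by 15.8 kcal/mol.

Does the standard state count? Referred to the other one, the climb comes out as a 27.9 kcal/mol barrier in free energy (harmonic, 1 M) above the separated molecules at ωB97M-V/def2-TZVP//B3LYP-D3(BJ)/def2-SVP in the gas phase.

What do other levels make of the same geometries? Side by side, with the saddle point and the minima on both sides kept as optimised at B3LYP-D3(BJ)/def2-SVP, the barrier in electronic energy above the separated molecules in the gas phase comes to 5.7 kcal/mol at B3LYP-D3(BJ)/def2-SVP, 6.1 kcal/mol at B3LYP-D3(BJ)/6-31G(d), 13.1 kcal/mol at ωB97X-D/6-311+G(d,p), 15.4 kcal/mol at ωB97X-D/def2-TZVP and 14.0 kcal/mol at ωB97M-V/def2-TZVP. Among the shifts, set against B3LYP-D3(BJ)/def2-SVP, B3LYP-D3(BJ)/6-31G(d)//B3LYP-D3(BJ)/def2-SVP moves the barrier, counted from the separated molecules, by 0.4 kcal/mol, which counts as about the same, both in electronic energy in the gas phase. Next, set against B3LYP-D3(BJ)/def2-SVP, ωB97X-D/6-311+G(d,p)//B3LYP-D3(BJ)/def2-SVP raises the barrier, counted from the separated molecules, by 7.4 kcal/mol, both in electronic energy in the gas phase. Further, set against B3LYP-D3(BJ)/def2-SVP, ωB97X-D/def2-TZVP//B3LYP-D3(BJ)/def2-SVP raises the barrier, counted from the separated molecules, by 9.7 kcal/mol, both in electronic energy in the gas phase.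

One question on the free energy is still open: what does the treatment of the low modes do? Handled in the second way, the step has a 30.4 kcal/mol barrier in free energy (low modes after Grimme, 1 atm) above the separated molecules at ωB97M-V/def2-TZVP//B3LYP-D3(BJ)/def2-SVP in the gas phase.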